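Student: In `C1=N[C@H]2C[C@H]2O1`, how does the hydrogen on the ring carbon get over to the nitrogen next door, and how high is the hill it has to cross?

Start with the drawing, written with labels as `C1=[N:2][C@H:5]2C[C@H]2O1`. C5 is a carbon shared by a three-membered carbon ring and a five-membered ring that holds one nitrogen and one oxygen. C5 carries the hydrogen H5 and is directly bonded to N2. N2 is doubly bonded to the carbon that lies between it and the ring oxygen. In the product `C1=[O+][C@@H]2C[C-:5]2[NH:2]1` the hydrogen stands on N2, C5 is drawn with a negative formal charge, and the ring oxygen is drawn with a positive one. Two bonds change. C5-H5 breaks. N2-H5 forms. C5, N2 and H5 make up a ring of three atoms at the transition state.

What would one expect from the structures alone? The forecaster reasoned that H5 must bridge two neighbouring atoms in a tight three-centre arrangement, and it reasoned that the ring would have to distort a good deal on the way. The forecaster thought that a charge-separated product without outside stabilisation should lie high above the reactant. From these two points it expected a high barrier. The forecaster argued that such a climb should place the transition state late. It pictured the bond from carbon to hydrogen stretching first, and it expected the bond to nitrogen to catch up near the end. The forecaster assumed that no intermediate would appear, so the hydrogen should slide across in one stage.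

Now follow the hydrogen itself. A word on conventions comes before any number: the level is B3LYP-D3(BJ)/def2-SVP in the gas phase and the energies are given in electronic energy, unless something else is named; a barrier is counted from the minimum at the reactant end of the path. Also, bond orders are Wiberg bond orders in the IAO basis and charges are IAO charges.

Where is H5 when the energy stands at its top? The calculation finds that 59% into the stretch of the path in which the bonds change, the electronic energy at B3LYP-D3(BJ)/def2-SVP in the gas phase stands at 91.2 kcal/mol above the minimum at the reactant end of the path; N2-H5 is 1.14 Å long (bond order 0.53), C5-H5 is 1.47 Å long (0.32). As for the place of the saddle point, the transition state comes at 59% of the stretch of the path in which the bonds change. On that position, the blind forecast that the transition state would be late holds: judged by how far the bond changes have come, the transition state is late.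

How high is the hill? The calculation gives a 91.2 kcal/mol barrier in electronic energy above the minimum at the reactant end of the path at B3LYP-D3(BJ)/def2-SVP in the gas phase. A second level on the same geometry gives a 92.7 kcal/mol barrier in electronic energy above the minimum at the reactant end of the path at ωB97M-V/def2-TZVP//B3LYP-D3(BJ)/def2-SVP in the gas phase. On the height, the blind forecast of 58.0 kcal/mol for the barrier in electronic energy above the minimum at the reactant end of the path at B3LYP-D3(BJ)/def2-SVP in the gas phase came out 33.2 kcal/mol too low.

Beyond the top, look at how H5 settles on nitrogen and what remains of its tie to carbon. Near the product end, 94% into the stretch of the path in which the bonds change, the electronic energy at B3LYP-D3(BJ)/def2-SVP in the gas phase stands at 79.1 kcal/mol above the minimum at the reactant end of the path; N2-H5 is 1.03 Å long (bond order 0.80), C5-H5 is 1.77 Å long (0.05).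

Do the two bonds change one by one? For the bond to carbon the calculation finds that C5-H5 is half changed at 47% of the stretch of the path in which the bonds change. For the bond to nitrogen, N2-H5 is half changed at 52% of that stretch. On the sequence, the blind forecast that C5-H5 would change before N2-H5 along the path stays open: the calculation does not settle it.

That leaves the form of the whole path, where the forecast that the path would run in one stage holds: along the path the bonds change in one stage.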